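Notes to self, reading the drawing: `[C:9]1(=[CH2:7])C(C[C@H]2[C@H]3[C@@H]1[C@@]2(CCCC3(C)C)C)=O.[C:4](F)(F)F>>C1(=O)C[C@@H]2[C@]3(CCCC(C)([C@@H]2[C@H]3[C:9]1[CH2:7][C:4](F)(F)F)C)C`. C7 is a bare methylene, two hydrogens and nothing else, double-bonded to C9. C9 is a ring carbon with no hydrogen on it. One neighbour of C9 is the carbonyl carbon of the ketone, and the other is a ring carbon with one hydrogen. C4 is the radical carbon, and it bears three fluorines.

The change drawn is an addition of a carbon radical at the unsubstituted end of an alkene that bears a carbonyl group.

Bookkeeping from the drawing: one bond forms, C7-C4, and nothing breaks outright. C7-C9 becomes single. In the product C7 is a methylene between C9 and C4, and C9 is a three-connected carbon carrying the unpaired electron, right beside the carbonyl carbon.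

Questions for the transition state: how far apart are C7 and C4 there? Has the double bond C7-C9 stretched at all compared with the reactant?

The computation yields C7-C4 of length 2.51 Å at the transition state, alongside C7-C9 at 1.34 Å at the saddle. For the double bond, the picture on the reactant side has C7-C9 at 1.33 Å at the path's reactant end. On the product side, the two bonds come out as C7-C4 at 1.51 Å at the product end of the path and C7-C9 at 1.49 Å at the product end of the path.

Now the energy: how large is the barrier, and where does the step land? For all of this, gas-phase electronic energy is meant, measured from the complex of the two partners. Behind the energies and structures stands a neural network potential, OrbMol v2. The addition of C4 to C7 comes with a 1.5 kcal/mol barrier. The energy balance of the step is a -44.9 kcal/mol reaction energy, from one end of the path to the other. Just one starting arrangement and conformer of the partners was followed. The potential aims to copy ωB97M-V with def2-TZVPD.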